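In `CC[C@H]1C[C@@:2]1([OH:1])[CH3:7]>>CC[C@H]1C[C:2]1=[O:1].[CH4:7]` the reacting carbon C2 is a member of a three-membered ring and bears the hydroxyl oxygen O1 and the methyl carbon C7, with H1 bonded to O1. The steps of its class are taken from two public data sets and computed anew: those in which the same pattern of bonds between the same elements forms, breaks and changes in order. The reactant is a tertiary cyclopropanol. Beyond O1 and C7, the bonds of C2 run to its two ring neighbours, a methylene carbon and a methine carbon, and the methine carbon carries the ethyl group and one hydrogen. C2 itself bears no hydrogen. O1 is bonded only to C2 and H1, and C7 bears three hydrogens besides its bond to C2. No formal charge appears on any atom of the drawing, on either side of the arrow. Two stereocentres are drawn in the reactant: C2 and the ethyl-bearing ring carbon.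

The hydrogen that changes partners is H1, the one on oxygen, and the three hydrogens of C7 stay on C7. O1-H1 breaks and C7-H1 forms in the same step, and C2-C7 breaks. C2-O1 rises to a double bond. The three ring carbons remain bonded to one another. The products are two molecules: the ketone `CC[C@H]1C[C:2]1=[O:1]`, a cyclopropanone whose C2 now bears a carbonyl oxygen beside its two ring neighbours and is a stereocentre no longer, and methane, `[CH4:7]`, whose C7 now bears the former H1 as its fourth hydrogen. At the saddle point the reacting atoms C2, O1, H1 and C7 form a ring of four atoms.

Geometries from B3LYP-D3(BJ)/def2-SVP; on them electronic energies in the gas phase, barriers from the minimum at the reactant end of the path. This step's barrier is 96.8 kcal/mol at M06-2X/def2-TZVP and 96.4 kcal/mol at ωB97M-V/def2-TZVP: it moves by -0.4 kcal/mol. That move has a median of -0.3 kcal/mol in its class (194 steps computed alike) and runs from -1.2 kcal/mol to 0.0 kcal/mol in eight of ten: this step lies inside that span. Between M06-2X/def2-TZVP and ωB97M-V/def2-TZVP the class's median move is small, -0.3 kcal/mol: on a next step of this class computed alike it is the allowance that counts: 0.9 kcal/mol around the barrier at M06-2X/def2-TZVP with the median added, as in eight of ten or more of these steps. This step's own sum, 96.5 kcal/mol, misses its barrier at ωB97M-V/def2-TZVP by 0.1 kcal/mol: within the allowance; without the median added the miss is 0.4 kcal/mol; this step is one of the 194 steps counted.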